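`C[S:5]Cc1cccc(F)c1.C[CH:1](C)[Cl:8]`

Look first at what sits on the atoms that react. S5 carries a methyl group and a benzyl group, so a methylene group links it to the ring, and that ring has a fluorine meta to the side chain. Neither the ring nor its fluorine is bonded directly to a reacting atom. C1 carries two methyl groups, one hydrogen and Cl8. It is a secondary carbon.

Here is the reaction as drawn: `C[S:5]Cc1cccc(F)c1.C[CH:1](C)[Cl:8]>>C[S@@+:5](Cc1cccc(F)c1)[CH:1](C)C.[Cl-:8]`. As drawn, from left to right, this step is a bimolecular alkylation of a sulfide by an alkyl halide to a sulfonium salt. S5-C1 forms and C1-Cl8 breaks. Both partners are neutral on the left. On the right S5 bears three carbon groups and a positive charge, and Cl8 stands alone as chloride.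

The forecaster reasoned that the sulfide would be a moderate nucleophile and that chloride would be only a fair leaving group. It thought the secondary carbon would make the attack of S5 harder. The forecaster argued that two neutral partners would have to create separated charges, and it judged that the climb should be a hard one. The forecaster expected C1-Cl8 to stretch appreciably before S5-C1 had formed much, since chloride should leave readily in a polar medium. The forecaster expected a late transition state, since charge separation would have to build up there. It expected one stage through one transition state, with no intermediate.

Now for the calculation: barriers are counted from the complex of the two partners; unless something else is named they are given in electronic energy, in a conductor-like polarizable continuum model of acetonitrile, at B3LYP-D3(BJ)/ma-def2-SVP (with p functions on hydrogen); the geometries were optimised in that medium too. By bond order is meant the Wiberg bond order in the IAO basis, by charge the IAO charge.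

The atoms to look at are S5, C1 and Cl8: 2% into the stretch of the path in which the bonds change, the electronic energy at B3LYP-D3(BJ)/ma-def2-SVP (with p functions on hydrogen) in a conductor-like polarizable continuum model of acetonitrile stands at 6.3 kcal/mol above the complex of the two partners; S5-C1 is 3.11 Å long (bond order 0.02), C1-Cl8 is 2.02 Å long (0.81).

Where on the path does the transition state lie? The transition state lies at 46% of the stretch of the path in which the bonds change. The blind forecast that the transition state would be late does not hold: the two forming and breaking bonds have made 48% of their change in bond order at the transition state, on average: by that measure (under 40% early, over 60% late) it is central; where it lies on the way, in per cent of the stretch, is another measure.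

How high is the climb to it? The calculation gives a barrier in electronic energy above the complex of the two partners at ωB97M-V/def2-TZVP//B3LYP-D3(BJ)/ma-def2-SVP (with p functions on hydrogen) in a conductor-like polarizable continuum model of acetonitrile that comes to 26.4 kcal/mol. Beside it stands a barrier in electronic energy above the complex of the two partners at B3LYP-D3(BJ)/ma-def2-SVP (with p functions on hydrogen) in a conductor-like polarizable continuum model of acetonitrile that comes to 17.7 kcal/mol. The blind forecast of 27.0 kcal/mol for the barrier in electronic energy above the complex of the two partners at B3LYP-D3(BJ)/ma-def2-SVP (with p functions on hydrogen) in a conductor-like polarizable continuum model of acetonitrile came out 9.3 kcal/mol too high.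

Do S5-C1 and C1-Cl8 change together or one after the other? C1-Cl8 is half changed at 36% of the stretch of the path in which the bonds change, and S5-C1 is half changed at 60% of that stretch. The blind forecast that C1-Cl8 would change before S5-C1 along the path holds: along the path S5-C1 lags behind C1-Cl8. On the shape of the path, the forecast that the path would run in one stage holds: the path has a single stage.

Then the bonds to watch are again S5-C1 and C1-Cl8: 98% into the stretch of the path in which the bonds change, the electronic energy at B3LYP-D3(BJ)/ma-def2-SVP (with p functions on hydrogen) in a conductor-like polarizable continuum model of acetonitrile stands at 2.7 kcal/mol above the complex of the two partners; S5-C1 is 2.05 Å long (bond order 0.83), C1-Cl8 is 3.11 Å long (0.02). The point at 98% of that stretch is not the path's end: its energy stands 9.9 kcal/mol above the minimum at the product end of the path. The step comes with a reaction energy in electronic energy between the minima at the two ends of the path at B3LYP-D3(BJ)/ma-def2-SVP (with p functions on hydrogen) in a conductor-like polarizable continuum model of acetonitrile that comes to -7.2 kcal/mol.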